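`CO/[C:5](N)=[C:8](\[NH2:7])[CH:6](C)C`

You have a carbon-carbon double bond in front of you, with a methoxy group and an amino group on C5, and the amino group of N7 and an isopropyl group on C8: `CO/[C:5](N)=[C:8](\[NH2:7])[CH:6](C)C>>CO[C:5](N)([C-:8]=[NH2+:7])[CH:6](C)C`. What changes in this step is this: a carbon-carbon bond forms, a carbon-carbon bond breaks, a carbon-nitrogen single bond becomes a double bond and a carbon-carbon double bond becomes a single bond; the class of this step holds steps that start from one molecule, taken from a public data set and computed anew, that share one pattern of such changes with it. The sorting looks at the changing bonds and at which of them share an atom, at nothing beyond in the molecule; the members hold up to 10 non-hydrogen atoms.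

What is the reactant? It is one open-chain molecule, with no ring anywhere in it. C6 is the central carbon of the isopropyl group: it carries two methyl groups and one hydrogen, and it is bonded to C8. N7 carries two hydrogens. Which bonds change, and between which atoms? C6-C5 forms and C6-C8 breaks, so the isopropyl group stands on C5 in the product. C8-C5 drops to a single bond, and C8-N7 rises to a double bond. What is new in the product? C5 now bears four substituents: the methoxy group, the amino group, the isopropyl group and C8. C8 carries a formal negative charge, and N7 carries a formal positive charge. And at the saddle point? Three of the four labelled atoms form a ring there, and N7 lies outside it.

One level throughout, B3LYP-D3(BJ)/def2-SVP, gas phase, geometries and harmonic frequencies included; in this class one molecule passes through the saddle point; each barrier is taken from the minimum at the reactant end of the path. The energy that vibrations keep at absolute zero, the zero-point energy, differs between starting point and saddle point: that difference is added to the electronic barrier. The electronic barrier of this step, 64.7 kcal/mol, becomes 62.7 kcal/mol with zero-point energy: the correction amounts to -2.0 kcal/mol. The class is counted over 110 steps: their median correction is -2.0 kcal/mol, and four in five of them fall between -2.6 kcal/mol and -1.6 kcal/mol; the step told here lies inside that range. For a further step of the class: its electronic barrier less 2.0 kcal/mol, margin 0.6 kcal/mol: enough in at least four of five counted steps. Checked on this step itself: 62.7 kcal/mol from the rule, 62.7 kcal/mol from the calculation, a distance of 0.0 kcal/mol, inside the margin.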